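A: The reaction is `CCC[C:2]1=[CH:4][CH2:7][CH2:6]1>>CCC[C:2]([CH:4]=[CH2:7])=[CH2:6]`. One bond has to break, and that is C7-C6, the ring bond between the two methylene carbons.

B: Does any bond form between atoms that were apart?

A: No. The reactant is a cyclobutene with a propyl chain on C2, and its four-membered ring is made of C2, C4, C7 and C6. With C7-C6 broken, the ring is gone, and the other three ring bonds stay as links between their atoms and change their order.

B: Change it how?

A: C7-C4 rises to a double bond. C2-C6 rises to a double bond. C4-C2 drops to a single bond.

B: So the double bond drawn between C2 and C4 in the ring gives way to two double bonds at the ends of a chain of four carbons?

A: Yes. Read along the drawn product, the carbons run C6, C2, C4, C7, with a double bond at each end and a single bond in the middle. That is a diene. No hydrogen has moved: C6 and C7 are methylene carbons on both sides of the arrow, and C4 carries one hydrogen on both sides.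

B: And the propyl chain?

A: It stands on C2 in reactant and product, and none of its bonds changes. In the diene, C2 is an inner carbon of the chain of four, next to the methylene end C6.

B: So reactant and product are isomers, and the whole change comes to one ring bond broken and three ring bonds with a new order. What does it take to reach the saddle point between them?

A: Energies are electronic, at B3LYP-D3(BJ)/def2-SVP; the barrier is counted from the minimum at the reactant end of the path; each number in a solvent rests on single points at the gas-phase geometries and is set against the gas phase; 0.5 kcal/mol or less counts as about the same. For this ring opening, the calculation finds a barrier of 35.5 kcal/mol in the gas phase.

B: Acetonitrile lowers the barrier by 0.1 kcal/mol in the conductor-like model and raises it by 0.9 kcal/mol in SMD: the first counts as about the same as in the gas phase.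

A: Toluene lowers the barrier by 0.1 kcal/mol in the conductor-like model and raises it by 1.1 kcal/mol in SMD: the first counts as about the same as in the gas phase.

B: Acetonitrile and toluene leave the barrier about where the other does, 0.0 kcal/mol apart, both in the conductor-like model.

A: By charge is meant the IAO charge.

B: The labelled atoms are C2, C4, C7 and C6, the carbons of the ring as drawn, and the bonds that change at them are C7-C6, C7-C4, C2-C6 and C4-C2.

A: Signs aside, the labelled atoms bear about as much charge at the transition state as at the reactant end of the path. In every 100 steps computed alike whose labelled atoms bear about as much charge, signs aside, at the transition state, acetonitrile in the conductor-like model lowers the barrier in 51, raises it in 16 and leaves it about the same in 33: this step belongs to the 33 with about the same barrier; in SMD acetonitrile raises this step's barrier.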